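`[CH2:5]=[N+:9]=[N-:3].O=S(=O)(c1ccc(Cl)cc1)[C:7]#[N:6]`

A sulfonyl group sits directly on the nitrile carbon C7 of `O=S(=O)(c1ccc(Cl)cc1)[C:7]#[N:6]`, and its sulfur also carries two oxygens and a phenyl ring with chlorine para to the sulfur. The partner, `[CH2:5]=[N+:9]=[N-:3]`, is diazomethane, with two hydrogens on the carbon C5 beside the central nitrogen N9. The right side is a single molecule, `O=S(=O)(c1ccc(Cl)cc1)[C:7]1=[N:6][N:3]=[N:9][CH2:5]1`. As drawn, from left to right, this step is a 1,3-dipolar cycloaddition of a diazo compound to a nitrile.

In diazomethane the chain runs C5, N9, N3, with a formal plus charge on N9 and a formal minus charge on the end nitrogen N3. In the sulfonyl cyanide the nitrile nitrogen N6 carries no other group, and C7 has two partners on the left, sulfur and N6. The product carries no formal charges. Two bonds form: C5-C7 joins the diazo carbon to the nitrile carbon, and N3-N6 joins the end nitrogen of one molecule to the end nitrogen of the other. A five-membered ring closes, with two carbons and three nitrogens in it, the three nitrogens standing in a row. No pair of atoms bonded on the left stands unbonded on the right. C5-N9 drops to a single bond. C7-N6, drawn triple on the left, is drawn double on the right. In the ring, C5 is a methylene carbon bonded to N9 and C7, and C7 bears the sulfonyl group.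

Both levels are run on one set of geometries, from B3LYP-D3(BJ)/def2-SVP; the comparison is of electronic energies in the gas phase; by reaction energy is meant the difference between the separate, relaxed molecules of the two sides. The reaction energy of this step is -16.6 kcal/mol at B3LYP/def2-SVP, -22.1 kcal/mol at B3LYP-D3(BJ)/def2-SVP: a shift of -5.5 kcal/mol. Over 63 counted steps of this class, the shift has its median at -6.5 kcal/mol; -8.5 kcal/mol to -5.0 kcal/mol holds eight of ten; this step, one of those counted, lies inside that span. For a further step of this class, take 6.5 kcal/mol off the value at B3LYP/def2-SVP, and the result estimates that step's reaction energy at B3LYP-D3(BJ)/def2-SVP, allowing 2.0 kcal/mol (how far that span reaches from its median); such a margin covers the move from one level to the other and says nothing of the error left at the second. This step by the rule: -16.6 kcal/mol less 6.5 kcal/mol comes to -23.1 kcal/mol; the calculation at B3LYP-D3(BJ)/def2-SVP has -22.1 kcal/mol; the difference, 1.0 kcal/mol, is inside the margin.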